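How far along its path from reactant to products does the saddle point of this step lie?

Start with the bonds that have to change in `O=C[C:4]1=[C:8](Cl)[CH2:1][O:7][C:3](=O)[CH2:9]1>>O=C[C:4]([C:8](Cl)=[CH2:1])=[CH2:9].O=[C:3]=[O:7]`: C9-C3 and C1-O7 break, and no new bond forms between atoms that were unconnected in the reactant.

As drawn, from left to right, this step is a retro-hetero-Diels-Alder loss of carbon dioxide from a 3,6-dihydro-2-pyranone to a diene.

Take the reactant atom by atom. It is a six-membered ring, `O=C[C:4]1=[C:8](Cl)[CH2:1][O:7][C:3](=O)[CH2:9]1`, and going round it you meet C4, C8, C1, O7, C3 and C9, and then C4 again. The one carbon-carbon double bond of the ring lies between C4 and C8. C1 is a methylene carbon, bonded to C8 and to the ring oxygen O7. O7 is bonded to C3, the carbonyl carbon of the ester group, and C3 carries a second oxygen outside the ring through a double bond. C9 is another methylene carbon, and it links C3 to C4.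

Now look at what the reacting atoms bear. C8 carries a chlorine atom. C4 carries a formyl group, the aldehyde of the molecule. Both groups sit on the two carbons of the ring double bond, and both stay on those same carbons in the product. C1 and C9 bear only hydrogen beyond their bonds to the ring atoms.

Next, go through the bonds one at a time. C9-C3 breaks, and C9-C4 rises to a double bond. C1-O7 breaks, and C8-C1 rises to a double bond. O7-C3 rises to a double bond, which leaves C3 with two double bonds to oxygen. C4-C8 drops to a single bond. That makes six bonds on the list: two break, three gain in order and one loses.

Read off the products. The four carbons C1, C8, C4 and C9 now form an open chain, the diene `[CH2:1]=[C:8](Cl)[C:4](=[CH2:9])C=O`, with a methylene carbon at each end, the chlorine atom on C8 and the formyl group on C4. The atoms C3 and O7, with the carbonyl oxygen, depart as carbon dioxide, `O=C=O`.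

Counted from the minimum at the reactant end of the path, the energies are electronic, at B3LYP-D3(BJ)/def2-SVP in the gas phase; how far a bond has come is measured by the share made of its change in Wiberg bond order from end to end of the path.

47.2 kcal/mol up to the saddle point, +2.4 kcal/mol from end to end of the path.

At the saddle point C9-C3 measures 1.80 Å (bond order 0.58) and C1-O7 measures 2.15 Å (bond order 0.30).

The 409 steps of its class, computed alike, have a median of 53% for how far the two breaking bonds have come at the saddle point, and eight of ten lie between 50% and 56%; here it is 54% on the mean: this step lies inside that span.

Halved at the median of their reaction energies, -0.4 kcal/mol, these steps show a median of 53% at the saddle points of the half with the lower reaction energies and of 54% in the other half: within a point of each other: in this class the two halves do not part; this step is of the half with the higher reaction energies.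

Taken class by class, 87 classes computed alike: the classes' saddle points lie at a median of 27% in the third with the most downhill median reaction energies (-107.9 kcal/mol to -31.5 kcal/mol), 39% in the middle third, 51% in the third at the uphill end (-9.5 kcal/mol to +39.7 kcal/mol); this step's class, at -0.4 kcal/mol, belongs to the last third; for related steps textbooks know this direction, the more downhill the earlier the saddle point, as the Hammond postulate.

Over the steps of this step's class the bond in C9-C3's place is the further along at the saddle point in 0 of every 100, the one in C1-O7's place in 100; in 0 the two are level or no call can be made; in this step C1-O7 is the further along.

On a next step of this step's class allow for 3 points to either side of the class's median: eight of ten or more of its steps lie within that.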